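`CC(=O)[C:6](N)([O:1][C:4](N)=O)[CH3:2]`

A: Start with C6 as drawn. It carries an amino group, an acetyl group, the methyl carbon C2 and the oxygen O1. O1 links on to C4, and C4 bears a second amino group and a carbonyl oxygen.

B: What does the step do to that arrangement?

A: The reaction as drawn is `CC(=O)[C:6](N)([O:1][C:4](N)=O)[CH3:2]>>N[C:4](=O)[CH3:2].CC(=O)[C:6](N)=[O:1]`. C2-C4 forms, C6-C2 breaks and O1-C4 breaks, while C6-O1 rises to a double bond. The methyl carbon C2 ends up on C4, and the reacting atoms form a ring of four atoms at the transition state.

B: What would one predict from the structures alone, with no calculation at hand?

A: The forecaster reasoned that a methyl group had no lone pair and no pi system to carry it between two carbons. It argued that the bridging methyl would be weakly bonded to either terminus. It judged that nothing in the drawing would make this step easy.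

B: And the sequence?

A: The forecaster expected C6-C2 to loosen first, mistakenly supposing that the amino lone pair on C6 would begin the new carbonyl with O1; donation from that lone pair gives iminium character, not a carbonyl. C2-C4 should then develop only once the methyl was substantially detached. The loss of O1-C4 should come after that. The transition state should sit roughly midway with the methyl bridging. The forecaster expected two distinguishable stages in the descent because the methyl transfer and the loss of O1-C4 would be out of step.

B: Let us walk the path. On what terms?

A: Unless something else is named, an energy here is an electronic energy at B3LYP-D3(BJ)/def2-SVP in the gas phase, and a barrier is counted from the minimum at the reactant end of the path. Bond orders are Wiberg bond orders in the IAO basis and charges are IAO charges.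

B: Where do C2, C4 and O1 stand near the start?

A: 1% into the stretch of the path in which the bonds change, the electronic energy at B3LYP-D3(BJ)/def2-SVP in the gas phase stands at 27.5 kcal/mol above the minimum at the reactant end of the path; C2-C4 is 2.53 Å long (bond order 0.01), C6-C2 is 1.69 Å long (0.91), O1-C4 is 1.36 Å long (0.97).

B: Where does the transition state lie?

A: The transition state lies at 58% of the stretch of the path in which the bonds change. On its position, the blind forecast that the transition state would be central holds: judged by how far the bond changes have come at the transition state, 52% on average (under 40% early, over 60% late), the transition state is central; the per cent of the stretch says where it lies on the way, which is another measure.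

B: How do the breaking bonds compare at that saddle point?

A: C6-C2 is further along than O1-C4 at the transition state. At the transition state, C2-C4 is less advanced than C6-C2.

B: Do the bonds change together or one after the other?

A: Along the path C6-C2 changes before O1-C4. For the pair C6-C2 and C2-C4, the blind forecast that C6-C2 would change before C2-C4 along the path has the numbers leaning for it: they put C6-C2 ahead, though not by enough on every measure for a firm call. The forecast that the path would run in two stages does not hold: the path has a single stage.

B: How high is the climb?

A: The climb comes out as a barrier of 83.8 kcal/mol in electronic energy above the minimum at the reactant end of the path at ωB97M-V/def2-TZVP//B3LYP-D3(BJ)/def2-SVP in the gas phase. The path's own figure is a barrier of 78.8 kcal/mol in electronic energy above the minimum at the reactant end of the path at B3LYP-D3(BJ)/def2-SVP in the gas phase. The blind forecast of 54.0 kcal/mol for the barrier in electronic energy above the minimum at the reactant end of the path at B3LYP-D3(BJ)/def2-SVP in the gas phase was 24.8 kcal/mol too low.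

B: Where do C2, C4 and O1 stand near the close of the stretch?

A: 99% into the stretch of the path in which the bonds change, the electronic energy at B3LYP-D3(BJ)/def2-SVP in the gas phase stands at 31.4 kcal/mol above the minimum at the reactant end of the path; C2-C4 is 1.57 Å long (bond order 0.95), C6-C2 is 2.60 Å long (0.01), O1-C4 is 2.02 Å long (0.13). The point at 99% of that stretch is not the path's end: its energy stands 43.4 kcal/mol above the minimum at the product end of the path. The calculation gives a reaction energy of -12.0 kcal/mol in electronic energy between the minima at the two ends of the path at B3LYP-D3(BJ)/def2-SVP in the gas phase.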